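`C1CCC(C[CH2:8][N+:2]#[C-:1])C1>>C1CCC(C[CH2:8][C:1]#[N:2])C1`

`CCOC(=O)C[CH2:8][N+:2]#[C-:1]>>CCOC(=O)C[CH2:8][C:1]#[N:2]`

The two reactions drawn here belong to one class: read from left to right, each is a rearrangement of an isocyanide to a nitrile.

The single change between the two structures is one group: the cyclopentyl member carries a saturated ring of five carbons where the ethoxycarbonyl member carries an ethyl ester, attached through its carbonyl carbon. Each molecule otherwise consists of an unlabelled methylene, the methylene C8 and the isocyano unit, in which N2 bears a formal positive charge and the terminal C1 a formal negative charge. In both reactions the C8-C1 bond forms and the C8-N2 bond breaks; C1 and N2 stay bonded to each other. The changed group stands on the unlabelled methylene next to C8, so it is bonded to none of the reacting atoms. The products are nitriles, with C1 as the cyano carbon on C8 and N2 as its terminal nitrogen: the cyclopentyl member gives a nitrile with the ring at the other end of the chain, and the ethoxycarbonyl member a nitrile with the ester there.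

Two barriers that lie 1.0 kcal/mol or less apart count as too close to call; the numbers compared are electronic energies at B3LYP-D3(BJ)/def2-SVP; one set of geometries, from the gas phase, serves both media; the two barriers have one kind of zero: the reactant at its lowest located minimum.

For the cyclopentyl member the barrier in the gas phase is 43.1 kcal/mol, for the ethoxycarbonyl member it is 43.8 kcal/mol: 0.7 kcal/mol apart, and so too close to call.

In a conductor-like polarizable continuum model of acetonitrile the barrier is 43.6 kcal/mol for the cyclopentyl member and 45.1 kcal/mol for the ethoxycarbonyl member; the cyclopentyl member's is the lower by 1.5 kcal/mol.

The change from the gas phase to the conductor-like model of acetonitrile moves the cyclopentyl member's barrier by +0.5 kcal/mol and the ethoxycarbonyl member's by +1.3 kcal/mol; taken as the ethoxycarbonyl member's barrier less the cyclopentyl member's, the gap is +0.7 kcal/mol in the gas phase and +1.5 kcal/mol in the conductor-like model of acetonitrile, a move of 0.8 kcal/mol.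

With 134 pairs of 132 reactions of this class counted, a single barrier moves by a median of 0.5 kcal/mol, the gap of a pair by a median of 0.2 kcal/mol, signs left aside; eight of ten gaps keep within 0.4 kcal/mol; among the 17 pairs with a called gap in the gas phase the order is the same in the conductor-like model of acetonitrile for 9, the other way round for none and too close to call for 8; this pair is among those counted.

As for a further pair of this class, the gap in the conductor-like model of acetonitrile is estimated as the gap in the gas phase, plus or minus 0.4 kcal/mol in eight cases of ten; the barriers themselves move at least twice as far: 0.5 kcal/mol in the median against 0.2 kcal/mol; the 0.4 kcal/mol comes from the spread of the gaps' moves and holds nothing of the error of the continuum model.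

The gap of this pair moves by 0.8 kcal/mol, which lies beyond the 0.4 kcal/mol of eight in ten; in the gas phase the two are too close to call; in the conductor-like model of acetonitrile the cyclopentyl member has the lower barrier.

How often such an estimate holds was counted on some computed cases of the class; for further cases it may hold less often.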